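`C1CC1[C:4]#[N+:9][O-:5].[CH2:2]=[S:7]`

What does an ethyl group on C2 do to the barrier of this ring closure? Let us draw the hydrogen member at the board: `C1CC1[C:4]#[N+:9][O-:5].[CH2:2]=[S:7]>>C1CC1[C:4]1=[N:9][O:5][CH2:2][S:7]1`. The partner with the cyclopropyl group, `[O-:5][N+:9]#[C:4]C1CC1`, meets `[CH2:2]=[S:7]`. Two bonds form, C4-S7 and O5-C2, while C4-N9 drops from a triple to a double bond and S7-C2 drops to a single bond. The atoms C4, N9, O5, C2 and S7 end up in a five-membered ring. Now we swap the small partner for `CC[CH:2]=[S:7]` and leave everything else as it is. The ethyl group stands directly on C2, one of the atoms that gains a bond.

Does the barrier move, and in which direction? Does O5-C2, the bond at the substituted carbon, respond differently from C4-S7? Do the charges on the reacting atoms shift? And does the end of the step change?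

Before any energy, a word on how we count them: unless something else is named, barriers are counted from the separated molecules and given in electronic energy, in the gas phase, at ωB97M-V/def2-TZVP//B3LYP-D3(BJ)/def2-SVP. Set the two members side by side, and from the hydrogen member to the ethyl member the barrier in electronic energy above the separated molecules at ωB97M-V/def2-TZVP//B3LYP-D3(BJ)/def2-SVP in the gas phase goes up by 1.4 kcal/mol, from -0.3 kcal/mol to 1.1 kcal/mol.

Now we look into each saddle point, and for that we need our terms: by bond order is meant the Wiberg bond order in the IAO basis, by charge the IAO charge, at B3LYP-D3(BJ)/def2-SVP. The group stands on C2. The bond to ask about next is O5-C2. How long is it in each member? O5-C2 at the transition state of the ethyl member, 2.25 Å, is longer than that bond at the transition state of the hydrogen member, 2.21 Å. What about the other new bond, at the opposite end of the partner, and the carbon that receives it? The two members are about the same in the C4-S7 distance and the charge on C4, all at the transition state. How evenly do the two bonds form within each member? O5-C2 and C4-S7 are about equally far along at the transition state of the hydrogen member, and O5-C2 and C4-S7 are about equally far along at the transition state of the ethyl member. And where on the path do these saddle points stand? The transition state is early in both members.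

Now the charges, beginning at the carbon that carries the change. The charge on C2 at the transition state of the hydrogen member, -0.31 e, is more negative than that at the transition state of the ethyl member, -0.15 e. Turning to O5 and S7, the charge on O5 at the transition state of the hydrogen member, -0.30 e, is more positive than that at the transition state of the ethyl member, -0.33 e, and the charge on S7 at the transition state of the hydrogen member, -0.09 e, is more positive than that at the transition state of the ethyl member, -0.12 e.

Where does the step end, once the ring has closed? The reaction energy in electronic energy between the separate, relaxed molecules of the two sides at ωB97M-V/def2-TZVP//B3LYP-D3(BJ)/def2-SVP in the gas phase for the hydrogen member, -51.2 kcal/mol, and that for the ethyl member, -50.5 kcal/mol, are about the same. One more look at the two barriers: the barrier in electronic energy above the separated molecules at B3LYP-D3(BJ)/def2-SVP in the gas phase for the hydrogen member, -4.0 kcal/mol, and that for the ethyl member, -3.0 kcal/mol, are about the same.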